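`CC(=O)c1ccc([C:1]([O:6][CH2:4][CH:2]=[CH2:5])=[CH2:9])cc1`

Start with what hangs on the reacting atoms. C1 holds the one real substituent in the reacting stretch: a benzene ring, and para to C1 on that ring sits an acetyl group. The acetyl group belongs to no reacting atom; it is attached to the ring and nowhere else. C9 is a bare methylene end, two hydrogens and nothing further. Across the oxygen, C4 is a methylene, C2 has one hydrogen, and C5 is another bare methylene end.

So the reactant is `C=CCOC(=C)c1ccc(C(C)=O)cc1`, or with labels `CC(=O)c1ccc([C:1]([O:6][CH2:4][CH:2]=[CH2:5])=[CH2:9])cc1`. Read it as an ether: O6 is joined to C1 on one side and to C4 on the other. One carbon-carbon double bond runs from C1 out to C9, and the other sits at the end of the three-carbon chain, between C2 and C5.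

What happens: the two methylene ends join, so C9-C5 forms as a new bond, and O6-C4 breaks in the same step. C1-O6 rises to a double bond and C4-C2 rises to a double bond, while C9-C1 drops to a single bond and C2-C5 drops to a single bond. At the transition state the reacting atoms form a ring of six atoms, C1, O6, C4, C2, C5 and C9 in that order round the ring, and its shape is a boat.

The product is `C=CCCC(=O)c1ccc(C(C)=O)cc1`, with labels `CC(=O)c1ccc([C:1](=[O:6])[CH2:9][CH2:5][CH:2]=[CH2:4])cc1`. C1 is now a ketone carbon, with O6 as its carbonyl oxygen. From C1 a four-carbon chain runs out: C9 and C5 are two methylenes in a row, then C2 with its one hydrogen, then C4 as the new methylene end of a terminal double bond. The benzene ring stays on C1, and the acetyl group stays para to C1, so the product carries two ketone groups on one ring.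

This reaction's class has a card, which rests on 45 reactions of our own computing; each is, as drawn, a Claisen-type [3,3]-sigmatropic rearrangement of an allyl vinyl or allyl aryl ether, sulfide or amine, and has a path that joins its two ends; all of them are computed here along the path that passes through a boat-shaped saddle point, and start from an allyl vinyl ether with at most one group, at position 2. The level is ωB97M-V/def2-TZVP//B3LYP-D3(BJ)/def2-SVP in the gas phase, the energies are electronic, and a barrier counts from the minimum at the reactant end of the path. Eight of ten barriers of the card lie between 26.7 kcal/mol and 35.8 kcal/mol; the median is 33.2 kcal/mol. With each member left out in turn, the median of the others misses its barrier by 2.0 kcal/mol on the mean and comes within two kcal/mol for 62% of them. Made without this reaction, the estimate is 33.2 kcal/mol. Computed for this reaction itself, the barrier is 33.1 kcal/mol. Among the card's barriers this one lies inside the span that holds eight of ten. The estimate came out 0.1 kcal/mol too high, a miss smaller than the card's mean error of 2.0 kcal/mol. At the saddle point, for C9-C5 the card's middle eight tenths run from 2.39 Å to 2.53 Å, the card's estimate is 2.40 Å, the calculated length 2.39 Å; for O6-C4 the card's middle eight tenths run from 1.92 Å to 1.97 Å, the card's estimate is 1.94 Å, the calculated length 1.94 Å. By how far its bonds have changed, this is a central transition state.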